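The question is how high the barrier of the step below stands at each of five levels of theory on the same geometries, and by how much each single point differs from the level at which those geometries were optimised.

The step is `COCc1cc(C)[c:1]([N:6]=[N+:7]=[N-:4])[n:8]c1>>COCc1cc(C)[c:1]2[n:8](c1)[n:4][n:7][n:6]2`. In the reactant, C1 belongs to a six-membered ring and carries the azide group through N6, with N7 in the middle of the chain and N4 at its end. On one side of C1 stands the ring nitrogen N8; on the other stands a ring carbon bearing a methyl group. A methoxymethyl group stands on a further ring carbon, separated from N8 by one ring carbon. The end of the chain, N4, has to reach N8, and N8-N4 forms. The product carries a five-membered ring fused to the six-membered one, and that new ring holds four nitrogen atoms.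

The step drawn here, read from left to right, is an azide-tetrazole ring closure.

The saddle point and the minima on both sides were optimised at B3LYP-D3(BJ)/def2-SVP, and every other level is a single point on those geometries. What barrier does each level assign to this ring closure, what reaction energy goes with it, and how far does each single point stand from the geometry's own level?

Here the level is B3LYP-D3(BJ)/def2-SVP in the gas phase, energies are told in electronic energy and a barrier is measured from the reactant at its lowest located minimum, save where something else is named. The climb from the azide comes out as a 19.7 kcal/mol barrier in electronic energy above the reactant at its lowest located minimum at B3LYP-D3(BJ)/def2-SVP in the gas phase. One single point yields a 17.6 kcal/mol barrier in electronic energy above the reactant at its lowest located minimum at B3LYP/6-31G(d)//B3LYP-D3(BJ)/def2-SVP in the gas phase. Another arrives at a 19.5 kcal/mol barrier in electronic energy above the reactant at its lowest located minimum at B3LYP-D3(BJ)/def2-TZVP//B3LYP-D3(BJ)/def2-SVP in the gas phase. A third single point comes to a 20.0 kcal/mol barrier in electronic energy above the reactant at its lowest located minimum at PBE0-D3(BJ)/def2-SVP//B3LYP-D3(BJ)/def2-SVP in the gas phase. The remaining one stands at a 22.8 kcal/mol barrier in electronic energy above the reactant at its lowest located minimum at M06-2X/def2-TZVP//B3LYP-D3(BJ)/def2-SVP in the gas phase.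

Now the two ends of the step, the open-chain azide and the fused ring. The calculation assigns them a -0.1 kcal/mol reaction energy in electronic energy between the reactant and the product, each at its lowest located minimum at B3LYP-D3(BJ)/def2-SVP in the gas phase. The first of the single points, in the same order as for the barriers, has a -2.9 kcal/mol reaction energy in electronic energy between the reactant and the product, each at its lowest located minimum at B3LYP/6-31G(d)//B3LYP-D3(BJ)/def2-SVP in the gas phase. Next comes a -0.4 kcal/mol reaction energy in electronic energy between the reactant and the product, each at its lowest located minimum at B3LYP-D3(BJ)/def2-TZVP//B3LYP-D3(BJ)/def2-SVP in the gas phase. The third entry is a -4.5 kcal/mol reaction energy in electronic energy between the reactant and the product, each at its lowest located minimum at PBE0-D3(BJ)/def2-SVP//B3LYP-D3(BJ)/def2-SVP in the gas phase. The list closes with a -3.8 kcal/mol reaction energy in electronic energy between the reactant and the product, each at its lowest located minimum at M06-2X/def2-TZVP//B3LYP-D3(BJ)/def2-SVP in the gas phase.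

That leaves the differences in the barrier, taken level by level in that order once more. To begin, in electronic energy in the gas phase, the change from B3LYP-D3(BJ)/def2-SVP to B3LYP/6-31G(d)//B3LYP-D3(BJ)/def2-SVP lowers the barrier, counted from the reactant at its lowest located minimum, by 2.1 kcal/mol. Then, in electronic energy in the gas phase, the change from B3LYP-D3(BJ)/def2-SVP to B3LYP-D3(BJ)/def2-TZVP//B3LYP-D3(BJ)/def2-SVP moves the barrier, counted from the reactant at its lowest located minimum, by 0.2 kcal/mol: the two values count as about the same. For the third single point, in electronic energy in the gas phase, the change from B3LYP-D3(BJ)/def2-SVP to PBE0-D3(BJ)/def2-SVP//B3LYP-D3(BJ)/def2-SVP moves the barrier, counted from the reactant at its lowest located minimum, by 0.3 kcal/mol: the two values count as about the same. Finally, in electronic energy in the gas phase, the change from B3LYP-D3(BJ)/def2-SVP to M06-2X/def2-TZVP//B3LYP-D3(BJ)/def2-SVP raises the barrier, counted from the reactant at its lowest located minimum, by 3.1 kcal/mol.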